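Read as drawn, the reactant `C/[C:7](C[C:5](=O)[NH2:2])=[N:1]\O` is an open chain that carries two nitrogen functions. C7 bears a methyl group, a methylene group and a double bond to N1, and N1 in turn bears a hydroxyl group. The methylene group links C7 to the carbonyl carbon C5, on which the amino nitrogen N2 sits as a primary amide. In the product `C[C@@:7]1([NH2:2])C[C:5](=O)[N:1]1O` the two nitrogens have changed places with respect to the carbonyl carbon. N2, still with its two hydrogens, now stands on C7, and N1, still with its hydroxyl group, is bonded to C5. The product is a ring of four members made up of C7, the methylene carbon, C5 and N1, with the carbonyl oxygen kept on C5 and the methyl group kept on C7.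

The bookkeeping can be taken from the two drawings. C7-N2 forms and C5-N1 forms, while C5-N2 breaks. C7-N1 drops to a single bond. At the saddle point the reacting atoms C7, N2, C5 and N1 form a ring of four atoms. The saddle point and the minima on both sides of it were optimised at B3LYP-D3(BJ)/def2-SVP, in the gas phase, and the other levels considered in this case are single points on those structures.

Two questions are then open. How high is the barrier of this amino transfer with ring closure? And by how much does the number differ when the energy is evaluated at another level? A convention is needed beforehand: unless something else is named, an energy here is an electronic energy at B3LYP-D3(BJ)/def2-SVP in the gas phase, and a barrier is counted from the minimum at the reactant end of the path.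

The shifts are taken before the absolute values, beginning with the level that has the same basis set as the geometry's own. For that level, going from B3LYP-D3(BJ)/def2-SVP to B3LYP/def2-SVP//B3LYP-D3(BJ)/def2-SVP, in electronic energy in the gas phase, raises the barrier, counted from the minimum at the reactant end of the path, by 1.1 kcal/mol. The next level changes both the density functional and the basis set, and here going from B3LYP-D3(BJ)/def2-SVP to M06-2X/def2-TZVP//B3LYP-D3(BJ)/def2-SVP, in electronic energy in the gas phase, moves the barrier, counted from the minimum at the reactant end of the path, by 0.5 kcal/mol, which counts as about the same. For the remaining level, going from B3LYP-D3(BJ)/def2-SVP to ωB97M-V/def2-TZVP//B3LYP-D3(BJ)/def2-SVP, in electronic energy in the gas phase, lowers the barrier, counted from the minimum at the reactant end of the path, by 1.2 kcal/mol. What these three statements cover is this one saddle point and these levels, nothing beyond them.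

The barriers themselves can now be set side by side in the same order. According to the calculations, the barrier in electronic energy above the minimum at the reactant end of the path in the gas phase, always with the saddle point and the minima on both sides as optimised at B3LYP-D3(BJ)/def2-SVP, comes to 75.1 kcal/mol at B3LYP-D3(BJ)/def2-SVP, 76.3 kcal/mol at B3LYP/def2-SVP, 75.7 kcal/mol at M06-2X/def2-TZVP and 73.9 kcal/mol at ωB97M-V/def2-TZVP.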